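`[H]/[N:5]=[N+:2](\[C:4]#N)[CH-:1]C`

Student: When a paper quotes a barrier for this cyano shift, how far does the number depend on the level it was taken at?

Tutor: Start with the bonds. C1-C4 forms and N2-C4 breaks, and that is the whole step as drawn. In the reactant `[H]/[N:5]=[N+:2](\[C:4]#N)[CH-:1]C` the cyano carbon C4 sits on N2, which carries the formal positive charge, and the neighbouring carbon C1 carries the formal negative charge along with a methyl group. In the product `[H]/[N:5]=[N:2]/[CH:1](C)[C:4]#N` the cyano group stands on C1, both formal charges are gone, and N2 keeps its double bond to N5. The cyano group therefore moves from one atom to its direct neighbour. At the saddle point C1, N2 and C4 form a three-membered ring of reacting atoms, while N5 lies outside that ring.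

Two questions are open. How high is the climb to that ring? And what number does each of the other levels give when it is asked about the same optimised structures, the saddle point and the minima on both sides?

Before any energy, the convention: the level is B3LYP-D3(BJ)/def2-SVP in the gas phase and the energies are given in electronic energy, unless something else is named; a barrier is counted from the minimum at the reactant end of the path.

For the shift of the cyano group from N2 to C1, the calculation finds that, keeping the structures of the saddle point and of the minima on both sides as B3LYP-D3(BJ)/def2-SVP gave them, the barrier in electronic energy above the minimum at the reactant end of the path in the gas phase is 34.5 kcal/mol at B3LYP-D3(BJ)/def2-SVP, 34.3 kcal/mol at B3LYP/def2-SVP and 36.2 kcal/mol at M06-2X/def2-TZVP.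

What the step returns once the cyano group has arrived on C1 is a separate matter. The geometry's own level yields a reaction energy in electronic energy between the minima at the two ends of the path at B3LYP-D3(BJ)/def2-SVP in the gas phase that comes to -29.4 kcal/mol. With the dispersion term left out, one obtains a reaction energy in electronic energy between the minima at the two ends of the path at B3LYP/def2-SVP//B3LYP-D3(BJ)/def2-SVP in the gas phase that comes to -29.3 kcal/mol. The third level has a reaction energy in electronic energy between the minima at the two ends of the path at M06-2X/def2-TZVP//B3LYP-D3(BJ)/def2-SVP in the gas phase that comes to -33.9 kcal/mol.

Now the shifts of the barrier, taken in the same order of levels. On the dispersion term, at B3LYP-D3(BJ)/def2-SVP, in electronic energy, the D3(BJ) dispersion term moves the barrier, counted from the minimum at the reactant end of the path, by 0.2 kcal/mol, which counts as about the same. As for the third level, set against B3LYP-D3(BJ)/def2-SVP, M06-2X/def2-TZVP//B3LYP-D3(BJ)/def2-SVP raises the barrier, counted from the minimum at the reactant end of the path, by 1.7 kcal/mol, both in electronic energy in the gas phase.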